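`COB(OC)/[CH:8]=[CH:7]/[CH:5]=[CH2:2].N#C[C:9]#[CH:3]>>COB(OC)[C@@H:8]1[CH:7]=[CH:5][CH2:2][C:9](C#N)=[CH:3]1`

`CC/[CH:8]=[CH:7]/[CH:5]=[CH2:2].N#C[C:9]#[CH:3]>>CC[C@H:8]1[CH:7]=[CH:5][CH2:2][C:9](C#N)=[CH:3]1`

Read from left to right, both reactions drawn here are of one class: each is a Diels-Alder reaction with an alkyne as the dienophile.

The dimethoxyboryl member and the ethyl member differ at one position: the group on C8. In the dimethoxyboryl member, C8 is joined to a boron atom that bears two methoxy groups; in the ethyl member, C8 is joined to the methylene carbon of an ethyl group. Each diene is an open chain of four carbons, C2, C5, C7 and C8, with a methylene end at C2 and double bonds at C2-C5 and C7-C8. The partner is the same alkyne in both reactions, with a hydrogen on C3 and a cyano group on C9. Two bonds form, C2-C9 and C8-C3, joining the ends of the diene to the alkyne carbons. No connection between atoms breaks. C2-C5 and C7-C8 each drop to a single bond, C5-C7 rises to a double bond, and C9-C3 turns from a triple bond into a double bond. The changed group stands directly on a reacting atom: C8 gains the new bond to C3. Each product is a six-membered carbon ring, C2, C5, C7, C8, C3 and C9, with double bonds at C5-C7 and C9-C3 and a methylene group at C2. C8 is a stereocentre as drawn.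

Every barrier below is computed at B3LYP-D3(BJ)/def2-SVP in the gas phase; the two barriers have the same kind of zero: the separated molecules; each structure is optimised at B3LYP-D3(BJ)/def2-SVP, and the harmonic frequencies are computed on it at the same level; which barrier is the lower is said only for gaps over 1.0 kcal/mol; for the free energies every molecule counts as an ideal gas at 1 atm and 298.15 K; two freely moving molecules have become one body at the saddle point, which trades translation and rotation for vibration, and the free energy counts this trade where the electronic energy does not.

The dimethoxyboryl member's barrier stands at 14.4 kcal/mol and the ethyl member's at 13.4 kcal/mol in electronic energy; the gap, 1.0 kcal/mol, is too close to call.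

The barriers in free energy are 27.3 kcal/mol for the dimethoxyboryl member and 25.5 kcal/mol for the ethyl member; the gap is 1.8 kcal/mol, and the lower barrier is the ethyl member's.

Going from electronic energy to free energy, the barrier of the dimethoxyboryl member moves by +12.9 kcal/mol, that of the ethyl member by +12.1 kcal/mol; with its sign, as the ethyl member's barrier less the dimethoxyboryl member's, the gap reads -1.0 kcal/mol and then -1.8 kcal/mol: a move of 0.8 kcal/mol.

Over 215 counted pairs, made of 239 reactions of this class, 12.5 kcal/mol is the median size of a barrier's move and 0.4 kcal/mol that of a gap's; eight of ten gaps move by 0.7 kcal/mol or less; where the gap is called in electronic energy, in 138 pairs, the order holds in free energy in 126, turns in none and is too close to call in 12; this pair is among those counted.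

If a further pair of this class is in question, take the gap in electronic energy as the estimate of the gap in free energy, usually to within 0.7 kcal/mol; a single barrier is another matter: its median move, 12.5 kcal/mol, is at least twice the gap's, 0.4 kcal/mol; how true the harmonic treatment is lies outside these numbers.

Worked on this pair: a move of 0.8 kcal/mol, beyond the allowance of 0.7 kcal/mol; and an order that cannot be called in electronic energy is called in free energy: the lower barrier is the ethyl member's.

How often such an estimate holds was counted on some computed cases of the class; for further cases it may hold less often.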